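Two paths start from the same pair of molecules and differ only in which end of one meets which end of the other. In `C/[CH:7]=[N+:6](/C)[O-:3]`, C7 carries a methyl group and a hydrogen and is doubly bonded to N6, which bears a methyl group and a formal positive charge; O3 on N6 carries a formal negative charge. In `C[C:8]#[C:2]c1cccnc1`, the triple bond has two different ends: C8 bears a methyl group and C2 bears the pyridine ring. The chain C7, N6, O3 can add across this triple bond by its two outer atoms, and two bonds form on either path. Path 2, drawn as `C/[CH:7]=[N+:6](/C)[O-:3].C[C:8]#[C:2]c1cccnc1>>C[C@H:7]1[N:6](C)[O:3][C:8](C)=[C:2]1c1cccnc1`, joins C7 to C2 and O3 to C8, giving `C[C:8]1=[C:2](c2cccnc2)[C@@H:7](C)[N:6](C)[O:3]1`, with the pyridine ring on the ring carbon bonded to C7. Path 1, drawn as `C/[CH:7]=[N+:6](/C)[O-:3].C[C:8]#[C:2]c1cccnc1>>C[C@H:7]1[N:6](C)[O:3][C:2](c2cccnc2)=[C:8]1C`, joins C7 to C8 and O3 to C2, giving `C[C:8]1=[C:2](c2cccnc2)[O:3][N:6](C)[C@@H:7]1C`, with the pyridine ring on the ring carbon bonded to O3. Each product has a ring of five atoms. In each, C7-N6 drops to a single bond and the triple bond between C2 and C8 becomes a double bond.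

Three questions are open. How far have the new bonds come at each transition state? How high is each barrier? What sets the two transition states apart?

At both transition states the reacting atoms form a ring of five atoms. Charges are IAO charges and bond orders are Wiberg bond orders in the IAO basis, at B3LYP-D3(BJ)/def2-SVP. Path 2 brings its two new bonds into being like this: C7-C2 stands at 31% of its change in bond order at the transition state of path 2, and O3-C8 stands at 32% of its change in bond order. Put as a plain fact, O3-C8 and C7-C2 are about equally far along at the transition state of path 2. Turning to path 1, C7-C8 stands at 34% of its change in bond order at the transition state of path 1, and O3-C2 stands at 28% of its change in bond order. For the place of these saddle points along the paths, the transition state is early in both paths.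

Now the heights of the two saddle points, for which the level is ωB97M-V/def2-TZVP//B3LYP-D3(BJ)/def2-SVP in the gas phase, the energies are given in electronic energy and a barrier is counted from the separated molecules, unless something else is named. From path 2 to path 1 the barrier in electronic energy above the separated molecules at ωB97M-V/def2-TZVP//B3LYP-D3(BJ)/def2-SVP in the gas phase goes up by 1.8 kcal/mol, from 14.2 kcal/mol to 16.0 kcal/mol. On these barriers, path 2 is favoured over path 1, of the paths computed. The two products also have their own energies: the reaction energy in electronic energy between the separate, relaxed molecules of the two sides at ωB97M-V/def2-TZVP//B3LYP-D3(BJ)/def2-SVP in the gas phase on path 2, -48.5 kcal/mol, is lower than that on path 1, -46.2 kcal/mol.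

What do the charges show at the transition states? For the atoms of the chain, the two paths are about the same in the charge on C7 and the charge on O3, all at the transition state. The two carbons of the triple bond take different partners on the two paths, and their charges are the next thing to read. Path 2 has C2 with a charge of -0.14 e at the transition state of path 2 and C8 with a charge of 0.05 e. Path 1 has C8 with a charge of -0.09 e at the transition state of path 1 and C2 with a charge of -0.02 e.

For the method that supplied the geometries, the barrier in electronic energy above the separated molecules at B3LYP-D3(BJ)/def2-SVP in the gas phase on path 1, 10.7 kcal/mol, is higher than that on path 2, 9.5 kcal/mol.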